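Two bonds have to be made and one broken in `Fc1cccc([C:5]#[CH:4])c1.C1CO[BH:6]O1>>Fc1cccc(/[CH:5]=[CH:4]/[B:6]2OCCO2)c1`: C4-B6 and C5-H6 form, and B6-H6 breaks. As drawn, from left to right, this step is a hydroboration of an alkyne by a free monomeric borane, boron and hydrogen adding to one side over four centres. The left side of the scheme holds two molecules. The alkyne `[CH:4]#[C:5]c1cccc(F)c1` has a terminal carbon, C4, that carries one hydrogen, and an inner carbon, C5, that carries a benzene ring with a fluorine atom meta to the triple bond. Its partner `[BH:6]1OCCO1` is a five-membered ring of one boron, two oxygen and two carbon atoms. The boron atom of that ring is B6, and H6 is the hydrogen on it.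

In the product `Fc1cccc(/[CH:5]=[CH:4]/[B:6]2OCCO2)c1`, B6 is attached to C4 and the former H6 to C5, and C4 and C5 are joined by a double bond where the left side draws a triple bond. The hydrogen on C4 stays on C4 as drawn. H6 thus passes from B6 to C5, and each of the two alkyne carbons gains a new neighbour: boron at the terminal carbon, hydrogen at the inner one. The boron ring and the fluorinated ring are drawn alike on both sides.

The drawing fixes which atoms end up bonded to which; heights and positions along the path have to come from the calculation. By bond order is meant the Wiberg bond order in the IAO basis, by charge the IAO charge. The level is B3LYP-D3(BJ)/def2-SVP in the gas phase, the energies are given in electronic energy and a barrier is counted from the complex of the two partners, unless something else is named. The path runs in one stage.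

Where does the transition state lie? The transition state comes at 38% of the stretch of the path in which the bonds change. The atoms to look at there are B6, C4, C5 and H6. 38% into the stretch of the path in which the bonds change, the electronic energy at B3LYP-D3(BJ)/def2-SVP in the gas phase stands at 40.4 kcal/mol above the complex of the two partners; C4-B6 is 1.76 Å long (bond order 0.53), C5-H6 is 1.70 Å long (0.16), B6-H6 is 1.27 Å long (0.66). How high is the barrier? The calculation finds a 40.4 kcal/mol barrier in electronic energy above the complex of the two partners at B3LYP-D3(BJ)/def2-SVP in the gas phase. Beside it stands a 40.5 kcal/mol barrier in electronic energy above the complex of the two partners at ωB97M-V/def2-TZVP//B3LYP-D3(BJ)/def2-SVP in the gas phase.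

How far have the three forming and breaking bonds come at this saddle point, on the scale of their bond orders? At the transition state the three forming and breaking bonds stand, on average, at 33% of their change in bond order; under 40% counts as early and over 60% as late, so it is early; the per cent of the stretch measures something else, the place on the way. Which of the two new bonds, C4-B6 or C5-H6, has come further there? At the transition state, C4-B6 is further along than C5-H6.

Then the bond to look at is B6-H6, with C4-B6 and C5-H6 beside it. 99% into the stretch of the path in which the bonds change, the electronic energy at B3LYP-D3(BJ)/def2-SVP in the gas phase stands at 12.2 kcal/mol below the complex of the two partners; C4-B6 is 1.53 Å long (bond order 0.95), C5-H6 is 1.10 Å long (0.89), B6-H6 is 1.98 Å long (0.04). The point at 99% of that stretch is not the path's end: its energy stands 34.5 kcal/mol above the minimum at the product end of the path. The calculation gives a reaction energy of -46.7 kcal/mol in electronic energy between the minima at the two ends of the path at B3LYP-D3(BJ)/def2-SVP in the gas phase.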